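Which bonds change in `[CH3:8][OH:9].FC(F)[C:5](C1CCCC1)=[O:2]>>[CH2:8]=[O:9].FC(F)[C@@H:5](C1CCCC1)[OH:2]`, and how high is the barrier of this step? On the left, `[CH3:8][OH:9]` is methanol: its carbon C8 bears three hydrogens, H8 among them, and its oxygen O9 bears H9. The ketone `[O:2]=[C:5](C(F)F)C1CCCC1` has a carbonyl carbon C5 double-bonded to O2. C5 also carries a difluoromethyl group, whose carbon bears two fluorines and one hydrogen, and a cyclopentyl group, a ring of five carbons. The step drawn here, read from left to right, is an uncatalysed transfer of two hydrogens from an alcohol to a carbonyl group. Methanol gives up H8 from carbon and H9 from oxygen, and the ketone takes both, one on each atom of its carbonyl group. At carbon, H8-C8 breaks and H8-C5 forms. At oxygen, O9-H9 breaks and H9-O2 forms. C8-O9 rises to a double bond in formaldehyde, `C=O`. C5-O2 drops to a single bond in the alcohol `[OH:2][C@@H:5](C(F)F)C1CCCC1`, where O2 is a hydroxyl oxygen and C5 is a stereocentre with one configuration drawn. B3LYP-D3(BJ)/def2-SVP, gas phase, for energies, geometries and harmonic frequencies alike; in this class two molecules meet at the saddle point, and both barriers count from the separated molecules. To the electronic barrier is added the change in zero-point energy, the energy that a molecule's vibrations keep even at absolute zero. This step's barrier goes from 20.1 kcal/mol in electronic energy to 17.5 kcal/mol with zero-point energy: by -2.6 kcal/mol. 131 steps counted for the class: a median correction of -2.4 kcal/mol, four in five between -2.9 kcal/mol and -2.0 kcal/mol; this step's correction lies inside that range. Taking 2.4 kcal/mol off the electronic barrier of each of these steps gave the one with zero-point energy to within 0.5 kcal/mol in at least four cases in five: the margin to keep. For this step the median correction gives 17.7 kcal/mol, the computed barrier 17.5 kcal/mol: a gap of 0.2 kcal/mol, inside the margin. This step's electronic barrier is better taken from ωB97M-V/def2-TZVP, which on the same geometries gives 29.8 kcal/mol.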